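Bonds to make in `C[C:5](C#N)=[N+:3]=[N-:8].CS(=O)(=O)[C:7]#[N:9]>>CS(=O)(=O)[C:7]1=[N:9][N:8]=[N:3][C@:5]1(C)C#N`: C5-C7 and N8-N9; bonds to break outright: none. As drawn, from left to right, this step is a 1,3-dipolar cycloaddition of a diazo compound to a nitrile.

Left side, the diazo compound, atom by atom. Its reacting unit is a chain of three atoms, C5, N3 and N8. C5 is the carbon end: it carries a methyl group and a cyano group and has a double bond to N3. N3 is the central nitrogen, drawn with a formal plus charge and with a second double bond, to N8. N8 is the terminal nitrogen, drawn with a formal minus charge and bonded to N3 alone. The cyano group on C5 has no labelled atoms, and its triple bond is drawn the same on both sides of the arrow.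

Now the nitrile partner. Its reacting unit is C7 and N9, joined by a triple bond. C7 bears a methylsulfonyl group through a carbon-sulfur bond, and the sulfur holds two oxo oxygens and a methyl group. N9 is a terminal nitrogen and bears nothing else.

The labels pair carbon with carbon and nitrogen with nitrogen. C5-C7 forms between the two carbons. N8-N9 forms between the two terminal nitrogens. C5-N3 drops to a single bond. C7-N9 drops to a double bond. At the saddle point the reacting atoms C5, N3, N8, N9 and C7 form a ring of five atoms.

The product is a single molecule with a new five-membered ring of two carbons and three nitrogens, and it is drawn with no formal charges. C5 now bears the methyl and cyano groups on a ring carbon with a specified configuration, and C7 keeps the methylsulfonyl group and a double bond to N9.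

B3LYP-D3(BJ)/def2-SVP for energies, geometries and harmonic frequencies alike, ideal gases at 298.15 K and 1 atm each; in this class two molecules meet at the saddle point, and barriers count from the separated molecules. A Gibbs free energy of activation adds to the electronic barrier the changes in zero-point energy, thermal enthalpy and, times minus the temperature, entropy. In electronic energy 5.2 kcal/mol, in free energy 19.7 kcal/mol: this reaction's correction comes to +14.5 kcal/mol. Two molecules become one unit at the saddle point, so free motion turns into vibration: the entropy term alone comes to +14.2 kcal/mol. 47 reactions counted for the class: a median correction of +13.9 kcal/mol, four in five between +12.7 kcal/mol and +14.6 kcal/mol; here it lies inside that range. For a further reaction of the class: its electronic barrier plus 13.9 kcal/mol, margin 1.2 kcal/mol: enough in at least four of five counted reactions. This reaction's own sum, 19.1 kcal/mol, misses the computed 19.7 kcal/mol by 0.6 kcal/mol: inside the margin.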